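Let us start with what sits around the reacting atoms, and you can read all of it off the reaction as drawn: `COC(=O)[C:9]#[N+:2][S-:5].C[C:6](C)=[CH:4]C=O>>COC(=O)[C:9]1=[N:2][S:5][C@H:4](C=O)[C:6]1(C)C`. As drawn, from left to right, this step is a 1,3-dipolar cycloaddition of a nitrile sulfide to an alkene.

What do you have in the first molecule, `COC(=O)[C:9]#[N+:2][S-:5]`? You have a chain of three atoms: C9, N2 and S5. C9 is triple-bonded to N2 and carries the methyl ester group, attached through the ester's carbonyl carbon. N2 bears the formal positive charge. S5 stands at the end of the chain and bears the formal negative charge.

And the second molecule, `C[C:6](C)=[CH:4]C=O`? Its carbon-carbon double bond runs between C6 and C4. C6 carries two methyl groups and no hydrogen. C4 carries one hydrogen and the aldehyde group, whose carbonyl carbon stands directly on C4.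

Which end of the chain meets which end of the double bond? The labels tell you: the carbon end, C9, binds the carbon with the two methyl groups, and the sulfur end, S5, binds the carbon with the aldehyde group. Two bonds form, C9-C6 and S5-C4, and no bond breaks in the step as drawn. C9-N2 drops to a double bond. C6-C4 drops to a single bond. The ester and aldehyde groups take no part in these changes.

What is new in the product, `COC(=O)[C:9]1=[N:2][S:5][C@H:4](C=O)[C:6]1(C)C`? It holds a five-membered ring of C9, N2, S5, C4 and C6, and the drawn formal charges are gone. C6 now bears both methyl groups and two ring bonds, and C4 bears S5, its hydrogen and the aldehyde group, with its configuration drawn as one stereocentre.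

Both barriers count from the separated molecules, at B3LYP-D3(BJ)/def2-SVP in the gas phase, with geometries and harmonic frequencies of that level; in this class two molecules meet at the saddle point. The energy that vibrations keep at absolute zero, the zero-point energy, differs between starting point and saddle point: that difference is added. 3.6 kcal/mol in electronic energy, 4.6 kcal/mol with zero-point energy: a correction of +1.0 kcal/mol. Over 491 counted reactions of the class: a median of +1.0 kcal/mol, +0.7 kcal/mol to +1.3 kcal/mol for four in five. For a further reaction of the class: its electronic barrier plus 1.0 kcal/mol, margin 0.3 kcal/mol: enough in at least four of five counted reactions. Here: 4.6 kcal/mol by the sum, 4.6 kcal/mol by the calculation: 0.0 kcal/mol apart, inside the margin.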